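`N#Cc1cccc(/[CH:6]=[CH:7]/[CH2:1][O:2][C:9]#[N:4])c1`

Make N4-C6, break O2-C1: those are the two jobs in `N#Cc1cccc(/[CH:6]=[CH:7]/[CH2:1][O:2][C:9]#[N:4])c1>>N#Cc1cccc([C@@H:6]([N:4]=[C:9]=[O:2])[CH:7]=[CH2:1])c1`. Everything else on the drawing is bookkeeping around them. On the left the chain runs from the aryl ring through C6 and C7, joined by a double bond drawn trans, to the methylene carbon C1, then to O2, then to C9, which carries N4 by a triple bond. That tail of O2, C9 and N4 is a cyanate group. On the right the same three atoms form an isocyanate group: N4 is bonded to C6, C9 stands between N4 and O2, and O2 is a terminal oxygen. So the group is now attached by its other end, nitrogen in place of oxygen, and at the other end of the chain, C6 in place of C1.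

The four remaining changes are changes of bond order, and the drawing shows all of them. C9-O2 rises to a double bond. N4-C9 is a triple bond on the left and a double bond on the right. C7-C6 drops to a single bond, and C1-C7 rises to a double bond, which leaves a terminal vinyl group on the product. Count the hydrogens and none has moved: C1 keeps two, C7 one and C6 one. One molecule goes in and one comes out, with the same atoms, and no reagent appears on either side of the arrow. The product has a stereocentre that the starting material lacks: C6 carries hydrogen, the aryl ring, N4 and the vinyl group, and the drawing gives it one definite handedness.

The cyano group on the aryl ring, meta to the chain, is drawn the same on both sides, and none of its bonds is among the changes. It also holds a carbon-nitrogen triple bond. Keep that one apart from N4-C9 when reading the drawing.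

At the saddle point the reacting atoms form a ring of six atoms: C1, O2, C9, N4, C6 and C7. What does it cost to reach that structure?

Each number in a solvent rests on single points at the gas-phase geometries, in electronic energy at B3LYP-D3(BJ)/def2-SVP, and is set against the gas phase; the barrier is counted from the minimum at the reactant end of the path; up to 0.5 kcal/mol counts as about the same. The calculation gives this rearrangement a barrier of 13.6 kcal/mol in the gas phase. With the conductor-like model, acetonitrile lowers the barrier by 1.5 kcal/mol; toluene lowers it by 0.7 kcal/mol. With SMD, acetonitrile lowers the barrier by 1.8 kcal/mol; toluene lowers it by 0.8 kcal/mol. Which of the two continuum models is used, the conductor-like one or SMD, moves the barrier by no more than 0.5 kcal/mol for either solvent. Charges are IAO charges. The labelled atoms are C1, C7 and C6 of the chain together with O2, C9 and N4 of the cyanate group, and the bonds changing at them are N4-C6, which forms, O2-C1, which breaks, and C9-O2, C1-C7, N4-C9 and C7-C6, which change in order. At the transition state the labelled atoms bear 0.25 e more charge, signs aside, than at the reactant end of the path. Take 100 steps computed alike whose labelled atoms bear over 0.10 e more charge, signs aside, at the transition state: acetonitrile in the conductor-like model lowers the barrier in 64 of them, leaves it about the same in 20 and raises it in 16; this step is among the 64 with the lower barrier; in SMD acetonitrile lowers this step's barrier.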